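Take a look at today's case, and keep it in front of you: `COC(=O)[N-:6]/[N+:2](C)=[N:1]/C.c1csc([C:9]#[CH:8])c1>>COC(=O)[N:6]1[N:2](C)[N:1](C)[CH:8]=[C:9]1c1cccs1`.

Two new bonds have to be made here: N1-C8 forms, and N6-C9 forms. Two more bonds change as you go from left to right. N1-N2 drops to a single bond, and C8-C9, a triple bond in the alkyne, drops to a double bond. Nothing is drawn as breaking.

What do you see in the two partners? The first holds a chain of three nitrogens, N6, N2 and N1. N6 carries the ester group and a formal negative charge, N2 carries a methyl group and a formal positive charge, and N1 carries a methyl group. In the second partner, C8 carries a hydrogen and C9 carries the thiophene ring. So N1 ends up bonded to the carbon with the hydrogen, and N6 to the carbon with the thiophene ring. The product has one new five-membered ring, made of three nitrogens and two carbons, and both formal charges are gone.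

The step drawn here, read from left to right, is a 1,3-dipolar cycloaddition of an azimine to an alkyne.

Now, what do you mean when you say "the barrier" of this step? How high is it, where do you start counting, and does the number stay put when you change the method? Take these questions one at a time.

Barriers are counted from the separated molecules; unless something else is named they are given in electronic energy, in the gas phase, at ωB97M-V/def2-TZVP//B3LYP-D3(BJ)/def2-SVP. This saddle point carries a barrier of 13.9 kcal/mol in electronic energy above the separated molecules at ωB97M-V/def2-TZVP//B3LYP-D3(BJ)/def2-SVP in the gas phase.

Is there another place to start? Two partners that have come together form a complex, and that complex is a minimum of its own at the reactant end of the path. Move the count there, and the saddle point carries a barrier of 22.5 kcal/mol in electronic energy above the complex of the two partners at ωB97M-V/def2-TZVP//B3LYP-D3(BJ)/def2-SVP in the gas phase.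

Next, leave every geometry as it stands and change only the way the energy is worked out. On the geometries optimised at B3LYP-D3(BJ)/def2-SVP, the saddle point's and those of the minima on both sides, the barrier in electronic energy above the separated molecules in the gas phase comes to 5.1 kcal/mol at B3LYP-D3(BJ)/def2-SVP, 9.9 kcal/mol at M06-2X/6-31G(d), 9.7 kcal/mol at PBE0-D3(BJ)/def2-TZVP, 9.8 kcal/mol at ωB97X-D/def2-SVP and 13.9 kcal/mol at ωB97M-V/def2-TZVP.

What does each change look like, taken one at a time against the level that produced the geometries? Going from B3LYP-D3(BJ)/def2-SVP to M06-2X/6-31G(d)//B3LYP-D3(BJ)/def2-SVP, in electronic energy in the gas phase, raises the barrier, counted from the separated molecules, by 4.8 kcal/mol. Next, going from B3LYP-D3(BJ)/def2-SVP to PBE0-D3(BJ)/def2-TZVP//B3LYP-D3(BJ)/def2-SVP, in electronic energy in the gas phase, raises the barrier, counted from the separated molecules, by 4.7 kcal/mol, and going from B3LYP-D3(BJ)/def2-SVP to ωB97X-D/def2-SVP//B3LYP-D3(BJ)/def2-SVP, in electronic energy in the gas phase, raises the barrier, counted from the separated molecules, by 4.7 kcal/mol.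

And where does the step lead, once the ring has closed? The calculation finds a -47.4 kcal/mol reaction energy in electronic energy between the minima at the two ends of the path at B3LYP-D3(BJ)/def2-SVP in the gas phase. The path has a -47.3 kcal/mol reaction energy in electronic energy between the minima at the two ends of the path at ωB97M-V/def2-TZVP//B3LYP-D3(BJ)/def2-SVP in the gas phase.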